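A: The reactant `COC[C@@H:6]1[C:3](=O)[CH:8]=[C:1]1OC` is a four-membered ring holding a ketone, a methoxy group and a methoxymethyl group.

B: Where do they sit?

A: The ketone carbon is C3. The methoxy group stands on C1, and C6, bonded to both of these, bears the methoxymethyl group and a hydrogen. C8 links C3 and C1, has a double bond to C1, and bears a hydrogen.

B: And what has to change?

A: The whole step reads `COC[C@@H:6]1[C:3](=O)[CH:8]=[C:1]1OC>>COC/[CH:6]=[C:1](/OC)[CH:8]=[C:3]=O`. C3-C6 breaks. Then C1-C6 rises to a double bond, C3-C8 rises to a double bond, and C8-C1 drops to a single bond. C3 ends up with double bonds to C8 and to its oxygen.

B: Both paths share those bonds? Where is the fork, then?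

A: At the C1-C6 double bond, in the arrangement of its groups. The E-alkene path ends in `COC/C=C(\C=C=O)OC`, and the Z-alkene path ends in `COC/C=C(/C=C=O)OC`.

B: What would someone with only the drawings say about the two?

A: The forecaster reasoned that the paths would differ in the sense of rotation at C6. The forecaster pictured the methoxymethyl group turning inward on the E-alkene path, toward C8 and the oxygen on C3. On the Z-alkene path the group should swing outward through open space. The forecaster judged that the inward motion would be hampered by those nearby atoms. The forecaster argued that a saturated carbon substituent would act as a donor and that donors should favour outward rotation. The forecaster expected that the Z-alkene path would have the lower barrier. Unless something else is named, an energy here is an electronic energy at ωB97M-V/def2-TZVP on geometries from B3LYP-D3(BJ)/def2-SVP in the gas phase, and a barrier is counted from the reactant at its lowest located minimum. The blind forecast that the Z-alkene path would have the lower barrier does not hold: the barrier in electronic energy above the reactant at its lowest located minimum at ωB97M-V/def2-TZVP//B3LYP-D3(BJ)/def2-SVP in the gas phase on the E-alkene path, 26.6 kcal/mol, and that on the Z-alkene path, 26.4 kcal/mol, are about the same.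

B: Now the transition states themselves. How far has the breaking bond stretched on each path?

A: By bond order is meant the Wiberg bond order in the IAO basis, by charge the IAO charge, at B3LYP-D3(BJ)/def2-SVP. For the bond that breaks, C3-C6 at the Z-alkene transition state, 2.15 Å, is shorter than that bond at the E-alkene transition state, 2.19 Å. Along the path, the E-alkene transition state is late, and the Z-alkene transition state is central.

B: What about the charges at C3 and C6?

A: The two paths are about the same in the charge on C3 and the charge on C6, all at the transition state.

B: How do the two barriers stand side by side?

A: The barrier in electronic energy above the reactant at its lowest located minimum at ωB97M-V/def2-TZVP//B3LYP-D3(BJ)/def2-SVP in the gas phase of the Z-alkene path and that of the E-alkene path lie 0.2 kcal/mol apart, which counts as about the same. The Z-alkene path and the E-alkene path lie too close to name a winner.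

B: And the two alkenes, measured against the reactant?

A: For the two products, the reaction energy in electronic energy between the separate, relaxed molecules of the two sides at ωB97M-V/def2-TZVP//B3LYP-D3(BJ)/def2-SVP in the gas phase on the E-alkene path, 2.5 kcal/mol, is lower than that on the Z-alkene path, 6.4 kcal/mol.

B: What do the barriers look like at the level of the geometries?

A: The barrier in electronic energy above the reactant at its lowest located minimum at B3LYP-D3(BJ)/def2-SVP in the gas phase on the E-alkene path, 24.9 kcal/mol, and that on the Z-alkene path, 24.2 kcal/mol, are about the same.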